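A: Take the drawing from its far end. `[Pd+:4]<-1<-2(<-[P:2](CC[P:6]2(C(C)C)C(C)C)(C(C)C)C(C)C)([c:3]2c(/C=C/C(c3ccc([N+](=O)[O-])cc3)=O)n(C)c(CCCC)n2)<-[CH2:1]=[CH2:5]1>>[Pd+:4]1<-2<-3(<-[c]4([c:3]2([CH2:1][CH2:5]1)nc(n4C)CCCC)/C=C/C(=O)c1ccc(cc1)[N+](=O)[O-])<-[P:6](C(C)C)(CC[P:2]3(C(C)C)C(C)C)C(C)C`

B: At that end a nitro group sits on a benzene ring. The ring carries a ketone, and an enone chain runs on from that ketone to an imidazole ring.

A: What does the imidazole carry?

B: A methyl group on one nitrogen and a butyl group on the carbon next to it. The enone chain sits on the carbon bonded to C3, and C3 itself is bonded to Pd4.

A: We have reached the metal. What else does it hold?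

B: In the starting complex Pd4 carries bis(diisopropylphosphino)ethane. Two carbons link P2 and P6, completing a chelate ring through Pd4, and each phosphorus bears two isopropyl groups. Ethene, C1 bonded to C5, sits side-on on the metal. The complex carries one positive charge in all, and no counterion was included.

A: And the event itself?

B: What happens here is the shift of an aryl carbon from cationic palladium to a bound alkene. As drawn, C3-C1 forms, Pd4-C1 breaks, Pd4-C3 loosens, Pd4-C5 becomes a σ bond and C5-C1 drops from a double to a single bond. Behind both geometries and energies stands a neural network potential named OrbMol v2.

A: Must the alkene turn before it meets C3?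

B: The alkene starts in the plane of the other ligands, so no turn from an upright form is in the barrier.

A: What lies opposite what on the metal?

B: On Pd4, C3 lies opposite P2 at the start and C5 opposite P6 at the end, and no rearranged form was computed.

A: Does the imidazole leave Pd4 once the new bond forms?

B: The ring that moved stays on Pd4 at the end, side-on through C3 and its neighbour.

A: How does the new bond develop along the path?

B: C3-C1 is 2.65 Å in the reactant form, 1.99 Å in the transition state and 1.51 Å in the product form.

A: And the contacts to the metal?

B: Pd4-C3 is 2.05 Å in the reactant form and 2.12 Å at the transition state. In the reactant form Pd4-C1 is 2.34 Å, at the transition state 2.35 Å, in the product form 2.77 Å. At the transition state Pd4-C5 is 2.12 Å, in the product form 2.06 Å.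

A: What happens inside the ethene unit?

B: In the reactant form C5-C1 is 1.36 Å, at the saddle point 1.42 Å, in the product form 1.53 Å.

A: And the phosphorus atoms?

B: In the reactant form Pd4-P2 is 2.38 Å, at the saddle point 2.30 Å, in the product form 2.24 Å. At the transition state Pd4-P6 measures 2.31 Å; it is 2.28 Å in the reactant form and 2.37 Å in the product form. OrbMol v2 approximates ωB97M-V/def2-TZVPD, and a small network trained at that level on similar steps corrected its electronic energies.

A: What does the passage cost?

B: Barriers count from the first minimum, as gas-phase electronic energy, where nothing else is named. The path crosses a saddle point 9.3 kcal/mol above the start in electronic energy, and this step carries an activation barrier of 9.4 kcal/mol in free energy (298 K, one atmosphere, Grimme's treatment of low modes). The barrier belongs to one starting conformer.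

A: Where does the step end up?

B: Counted from the start, the final form is 10.4 kcal/mol lower in electronic energy. The product form then faces a return barrier of 19.7 kcal/mol in electronic energy. The thermal terms were taken from the potential without the correction. In free energy at 298 K, the end minus the start is -8.2 kcal/mol. The earlier and later steps of the cycle were left out.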